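The bonds to name in `COc1ccc(-c2ccc(-[c:2]3[n:3][s:1][c:5](=O)[o:4]3)s2)cc1>>COc1ccc(-c2ccc([C:2]#[N+:3][S-:1])s2)cc1.O=[C:5]=[O:4]` are C2-O4, S1-C5, C5-O4 and C2-N3. C2-O4 and S1-C5 break, C5-O4 rises to a double bond, and C2-N3 becomes a triple bond. No bond forms between atoms that are unbonded in the reactant.

The reactant `COc1ccc(-c2ccc(-[c:2]3[n:3][s:1][c:5](=O)[o:4]3)s2)cc1` carries a five-membered ring made up, in order, of C2, N3, S1, C5 and O4, closed by the bond from O4 back to C2. C5 bears a carbonyl oxygen outside the ring, and C2 bears the only substituent: a thiophene ring, joined through a carbon next to its sulfur, whose other carbon next to sulfur holds a para-methoxyphenyl group. The thiophene and the methoxyphenyl group pass through the step unchanged as drawn, so the whole event lies in the ring.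

Cutting the ring at C2-O4 and at S1-C5 divides it into two parts. One part holds C5, O4 and the carbonyl oxygen, and with two double bonds at C5 it leaves as carbon dioxide, `O=C=O`. The other part holds C2, N3 and S1: N3 stays attached to S1, C2 keeps the thiophene, and `COc1ccc(-c2ccc([C:2]#[N+:3][S-:1])s2)cc1` is drawn with a triple bond from C2 to N3, a formal positive charge on N3 and a formal negative charge on S1. The neutral ring thus gives carbon dioxide and a nitrile sulfide, a neutral molecule drawn with two formal charges. What the drawings leave open is the height of the saddle point that separates the ring from these two products.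

Energies are electronic, at B3LYP-D3(BJ)/def2-SVP; the barrier is counted from the minimum at the reactant end of the path; each number in a solvent rests on single points at the gas-phase geometries and is set against the gas phase; 0.5 kcal/mol or less counts as about the same. The calculation assigns the loss of carbon dioxide from `COc1ccc(-c2ccc(-[c:2]3[n:3][s:1][c:5](=O)[o:4]3)s2)cc1` a barrier of 33.4 kcal/mol in the gas phase. With the conductor-like model, acetonitrile lowers the barrier by 1.4 kcal/mol; toluene lowers it by 0.7 kcal/mol. With SMD, acetonitrile lowers the barrier by 1.3 kcal/mol; toluene lowers it by 0.9 kcal/mol. The conductor-like model and SMD lie within 0.5 kcal/mol of each other in the barrier, for each solvent. Charges are IAO charges. The labelled atoms are the ring atoms of `COc1ccc(-c2ccc(-[c:2]3[n:3][s:1][c:5](=O)[o:4]3)s2)cc1` as drawn, S1, C2, N3, O4 and C5; at them C2-O4 and S1-C5 break, C5-O4 rises to a double bond, and C2-N3 becomes a triple bond. The labelled atoms bear 0.19 e less charge, whatever its sign, at the transition state than at the reactant end of the path. In every 100 steps computed alike whose labelled atoms bear over 0.10 e less charge, signs aside, at the transition state, acetonitrile in the conductor-like model lowers the barrier in 31, raises it in 34 and leaves it about the same in 35: this step belongs to the 31 with the lower barrier; in SMD acetonitrile lowers this step's barrier. This step's gas-phase barrier is better taken from ωB97M-V/def2-TZVP, which on the same geometries gives 41.3 kcal/mol.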